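`COC(=O)[c:2]1c(=O)o[cH:8][cH:9][cH:7]1.C=CC[CH:5]=[CH2:4]`

Look at the pyrone first. C2 carries a methyl ester and sits next to the ring carbonyl carbon, while C8, the other reacting position of the ring, is bonded to the ring oxygen and carries a hydrogen. Between them, C7 and C9 each bear a hydrogen. On the alkene, C4 is a bare methylene end, and C5 carries an allyl group whose own double bond is drawn unchanged on the product side.

The reaction as drawn is `COC(=O)[c:2]1c(=O)o[cH:8][cH:9][cH:7]1.C=CC[CH:5]=[CH2:4]>>C=CC[C@@H:5]1[C@@H:8]2OC(=O)[C@@:2](C(=O)OC)([CH:7]=[CH:9]2)[CH2:4]1`.

The step drawn here, read from left to right, is a Diels-Alder reaction of a 2-pyrone with an alkene.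

Two bonds form, C2-C4 and C8-C5. C7-C9 rises to a double bond, while C2-C7, C9-C8 and C4-C5 each drop to a single bond. The ring oxygen and the ring carbonyl stay, now as a bridge between C2 and C8.

Anyone planning this step has two plain questions. How high is the barrier? And how much does that number differ from one level to another?

The saddle point and the minima on both sides were optimised at B3LYP-D3(BJ)/def2-SVP, and every other level here is a single point on those structures. Barriers are counted from the separated molecules; unless something else is named they are given in electronic energy, in the gas phase, at B3LYP-D3(BJ)/def2-SVP. The geometry's own level gives a barrier in electronic energy above the separated molecules at B3LYP-D3(BJ)/def2-SVP in the gas phase that comes to 15.4 kcal/mol. Next in line stands a barrier in electronic energy above the separated molecules at PBE0-D3(BJ)/def2-TZVP//B3LYP-D3(BJ)/def2-SVP in the gas phase that comes to 16.2 kcal/mol. Another single point yields a barrier in electronic energy above the separated molecules at ωB97M-V/def2-TZVP//B3LYP-D3(BJ)/def2-SVP in the gas phase that comes to 19.8 kcal/mol. The two remaining levels share a functional and differ in basis set. One of them gives a barrier in electronic energy above the separated molecules at ωB97X-D/6-311+G(d,p)//B3LYP-D3(BJ)/def2-SVP in the gas phase that comes to 20.4 kcal/mol. The other gives a barrier in electronic energy above the separated molecules at ωB97X-D/def2-SVP//B3LYP-D3(BJ)/def2-SVP in the gas phase that comes to 18.3 kcal/mol.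

What about the far end of the path, the product against the starting molecules? For the geometry's own level, the calculation finds a -27.9 kcal/mol reaction energy in electronic energy between the separate, relaxed molecules of the two sides at B3LYP-D3(BJ)/def2-SVP in the gas phase. Single points on the same minima give a -32.3 kcal/mol reaction energy in electronic energy between the separate, relaxed molecules of the two sides at PBE0-D3(BJ)/def2-TZVP//B3LYP-D3(BJ)/def2-SVP in the gas phase and a -33.2 kcal/mol reaction energy in electronic energy between the separate, relaxed molecules of the two sides at ωB97M-V/def2-TZVP//B3LYP-D3(BJ)/def2-SVP in the gas phase. The two levels that share a functional give a -32.4 kcal/mol reaction energy in electronic energy between the separate, relaxed molecules of the two sides at ωB97X-D/6-311+G(d,p)//B3LYP-D3(BJ)/def2-SVP in the gas phase and a -36.2 kcal/mol reaction energy in electronic energy between the separate, relaxed molecules of the two sides at ωB97X-D/def2-SVP//B3LYP-D3(BJ)/def2-SVP in the gas phase.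

Now back to the barrier, level by level, in the same order as before. Take the first single point: going from B3LYP-D3(BJ)/def2-SVP to PBE0-D3(BJ)/def2-TZVP//B3LYP-D3(BJ)/def2-SVP, in electronic energy in the gas phase, moves the barrier, counted from the separated molecules, by 0.9 kcal/mol, which counts as about the same. For the next one, going from B3LYP-D3(BJ)/def2-SVP to ωB97M-V/def2-TZVP//B3LYP-D3(BJ)/def2-SVP, in electronic energy in the gas phase, raises the barrier, counted from the separated molecules, by 4.4 kcal/mol. Then come the two levels that differ in basis set, and here going from B3LYP-D3(BJ)/def2-SVP to ωB97X-D/6-311+G(d,p)//B3LYP-D3(BJ)/def2-SVP, in electronic energy in the gas phase, raises the barrier, counted from the separated molecules, by 5.0 kcal/mol. For the other of the pair, going from B3LYP-D3(BJ)/def2-SVP to ωB97X-D/def2-SVP//B3LYP-D3(BJ)/def2-SVP, in electronic energy in the gas phase, raises the barrier, counted from the separated molecules, by 3.0 kcal/mol.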